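Bonds to make and break in `C[C@H](c1ccc(F)cc1)[CH:2]=[O+:4][BH3-:1]>>C[C@H](c1ccc(F)cc1)[CH2:2][O:4][BH2:1]`: H1-C2 forms, B1-H1 breaks. The step drawn here, read from left to right, is a hydride shift from boron to carbon in the Lewis adduct of a borane and a carbonyl compound.

The left side is `[BH3-:1][O+:4]=[CH:2][C@H](C)c1ccc(F)cc1`, an aldehyde with a borane bound at its oxygen. B1 carries three hydrogens, H1 among them, and its fourth bond goes to O4. O4 is joined to C2 by a double bond. The drawing puts a formal minus charge on B1 and a formal plus charge on O4. C2 carries one hydrogen of its own, and its other neighbour is a carbon stereocentre. That stereocentre bears a methyl group, a hydrogen and a para-fluorophenyl group: a benzene ring of six carbons with fluorine opposite the point of attachment. The only groups on boron are hydrogens, and O4 has just B1 and C2 as neighbours.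

The right side is `[BH2:1][O:4][CH2:2][C@H](C)c1ccc(F)cc1`, an alkoxyborane, neutral as drawn, with no formal charge on any atom. The former H1 is now bonded to C2, which has become a methylene carbon between O4 and the stereocentre. B1 is left with two hydrogens and O4. Counting hydrogens on the two reacting atoms: B1 goes from three to two, C2 from one to two. C2-O4 drops to a single bond. B1-O4 is drawn as a single bond on both sides. B1 and C2 are both bonded to O4 in the reactant, so H1 moves between two atoms that share a neighbour, and one molecule goes in and one comes out. The stereocentre stays bonded to C2, and its configuration is drawn alike in both structures. The methyl group and the para-fluorophenyl group stand on the same carbon on both sides.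

How far a bond has come means the share that it has made of its change in Wiberg bond order between the path's two ends; energies are electronic, at B3LYP-D3(BJ)/def2-SVP, in the gas phase, counted from the minimum at the reactant end of the path. 15.2 kcal/mol is the barrier, -37.0 kcal/mol the reaction energy. The saddle point in numbers: H1-C2 2.09 Å (bond order 0.06) and B1-H1 1.24 Å (bond order 0.88). At the saddle point the two forming and breaking bonds have come 6% of their way on the mean; its class, 238 steps computed alike, has a median of 9%, with eight of ten from 5% to 13%: this step lies at the lower edge of that span, within a point of its end. Cut in two at their median reaction energy, -37.7 kcal/mol, these steps part so: the more downhill half has its saddle points at a median of 11%, the other half at 8%: 3 points apart, the more downhill half the further along, but step by step the tie is weak (a correlation of -0.25 between reaction energy and progress; short of -0.50): in this class the two halves do not part clearly; this step is of the less downhill half. Three classes, computed alike and ordered by their median reaction energies, each with that median and, behind it, the median of how far the bonds have come at its saddle points: this step's class, 238 steps: -37.7 kcal/mol, 9%; a transfer of two hydrogens from an amine borane to a carbonyl group, 235 steps: -17.5 kcal/mol, 38%; a Diels-Alder reaction of an azine with an alkene, 422 steps: -5.7 kcal/mol, 42%. A next step of this step's class has 4 points to allow for around the class's median: eight of ten or more of its steps keep within that. At the more reliable ωB97M-V/def2-TZVP the median reaction energy for the Diels-Alder reaction of an azine with an alkene would be about -12 kcal/mol in place of -5.7 kcal/mol.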